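`C[C@:9]1(c2ccncc2)[CH2:6][O:5][C:4]1=O>>C[C:9](c1ccncc1)=[C:4]=O.[CH2:6]=[O:5]`

`CN(C)C(=O)[C@:9]1(C)[CH2:6][O:5][C:4]1=O>>CN(C)C(=O)[C:9](C)=[C:4]=O.[CH2:6]=[O:5]`

The two reactions drawn here belong to one class: read from left to right, each is a [2+2] cycloreversion of a beta-lactone to a ketene and a carbonyl compound.

The two reactants differ at a single position, the group on C9. In the 4-pyridyl member that group is a pyridine ring, joined to C9 through the ring carbon opposite the ring nitrogen; in the dimethylcarbamoyl member it is an amide carbonyl carbon that bears a double-bonded oxygen and a dimethylamino nitrogen. Each reactant is built on a four-membered lactone ring of three carbons and one oxygen. The ring atoms are C4, the carbonyl carbon with its oxygen outside the ring; O5, the ring oxygen; C6, a methylene carbon; and C9, a quaternary carbon that also carries a methyl group. In both reactions C9-C6 breaks and O5-C4 breaks, which cuts the ring into two fragments. C9-C4 rises to a double bond, and C6-O5 rises to a double bond. The changed group sits directly on a reacting atom: C9 is an end of the breaking bond C9-C6 and of the new double bond C9-C4. The products of each reaction are formaldehyde, made of C6 and O5, and a ketene made of C9, C4 and the oxygen on C4; in that ketene C9 carries the methyl group and the 4-pyridyl or dimethylcarbamoyl group.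

No structure is optimised anew for either level: the geometries are those of B3LYP-D3(BJ)/def2-SVP; every barrier below is an electronic energy in the gas phase; at 1.0 kcal/mol or less a gap counts as too close to call; the zero of both barriers is the reactant at its lowest located minimum. At M06-2X/def2-TZVP the barrier is 63.1 kcal/mol for the 4-pyridyl member and 62.6 kcal/mol for the dimethylcarbamoyl member; the gap, 0.5 kcal/mol, is too close to call. For the 4-pyridyl member the barrier at ωB97M-V/def2-TZVP is 64.2 kcal/mol, for the dimethylcarbamoyl member it is 62.8 kcal/mol; between the two lies a gap of 1.4 kcal/mol, the dimethylcarbamoyl member being the lower. The change from M06-2X/def2-TZVP to ωB97M-V/def2-TZVP moves the 4-pyridyl member's barrier by +1.1 kcal/mol and the dimethylcarbamoyl member's by +0.2 kcal/mol; the dimethylcarbamoyl member's barrier less the 4-pyridyl member's makes a gap of -0.5 kcal/mol before the change and of -1.4 kcal/mol after, a move of 0.9 kcal/mol. Among 170 counted pairs that 138 reactions of the class form, a gap moves by 0.5 kcal/mol in the median where a barrier moves by 0.6 kcal/mol (sizes alone), and by 0.9 kcal/mol or less in eight pairs of ten; 134 of the pairs have a gap that is called at M06-2X/def2-TZVP: at ωB97M-V/def2-TZVP the order is kept in 115 of these, turned round in none and too close to call in 19; this pair is one of those counted. Turning to a further pair of the class, the gap at ωB97M-V/def2-TZVP is estimated as the gap at M06-2X/def2-TZVP, plus or minus 0.9 kcal/mol in eight cases of ten; against a gap's 0.5 kcal/mol, a barrier's own median move is 0.6 kcal/mol: more, but not twice as much; the 0.9 kcal/mol comes from the spread of the gaps' moves and holds nothing of the error of either level. With 0.9 kcal/mol, the move of this pair's gap lies within the 0.9 kcal/mol that eight of ten keep; and an order that cannot be called at M06-2X/def2-TZVP is called at ωB97M-V/def2-TZVP: the lower barrier is the dimethylcarbamoyl member's.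

How often such an estimate holds was counted on some computed cases of the class; for further cases it may hold less often.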